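Question: for the rearrangement `C=[CH:3][N:9](N)C[C:8](O)=[CH2:4]>>C=[CH:3][CH2:4][C:8]1(O)C[N:9]1N`, how do a forecast made from the structures alone and the calculated transition state compare, item by item?

The forecaster could see the two drawn structures, the list of bonds that change, and the method that was going to be used. It could see no energy, no length and no bond order. The reactant `C=[CH:3][N:9](N)C[C:8](=[CH2:4])O` carries a vinyl group on N9 through C3, an amino group on the same nitrogen, and a methylene bridge from N9 to the enol carbon C8, which bears the hydroxyl group and the terminal methylene C4. In the product `C=[CH:3][CH2:4][C:8]1(O)C[N:9]1N` the vinyl group sits on C4, and N9, C8 and the bridging methylene make up a three-membered ring. Reading one structure against the other, C3-C4 forms, N9-C8 forms, and N9-C3 breaks, while C8-C4 drops to a single bond. Nothing leaves the molecule. The reacting atoms C3, C4, C8 and N9 close a ring of four atoms at the transition state.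

From this the forecaster reasoned that three bond changes in one step, with a small ring being built in the same motion, should be demanding. It thought that the oxygen on C8 would make the enol carbons ready to push toward C3. The forecaster argued that N9 would feed electron density into C3, so that C3 should accept the new bond poorly until its bond to nitrogen was stretched a good way. The amino group on N9 was expected to help the attack of nitrogen on C8 somewhat. The forecaster judged that the product would give up a conjugated enamine and an enol in exchange for an isolated alkene and the small ring, and it expected the step to cost energy. The forecaster inferred that the transition state should then look like the product, with the new nitrogen-carbon bond already fairly short and the breaking bond long. On the height of the climb it expected a value that would make the step difficult.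

Now the geometry of the optimised saddle point. The closing bond of the small ring appears as N9-C8 at 1.89 Å at the transition state, against N9-C8 at 1.45 Å at the product end of the path. The blind forecast of 1.90 Å for N9-C8 at the transition state was 0.01 Å too long, which counts as a hit. The bond that has to let the vinyl group go starts as N9-C3 at 1.38 Å at the reactant end of the path, and the saddle point has N9-C3 at 1.56 Å at the transition state. On this distance, the forecast of 2.10 Å for N9-C3 was 0.54 Å too long. The third bond, between the two carbon atoms, is found as C3-C4 at 1.61 Å, and the finished molecule has C3-C4 at 1.50 Å at the product end of the path.

How far has each bond come in terms of electrons? A convention is needed here: charges are IAO charges and bond orders are Wiberg bond orders in the IAO basis, at B3LYP-D3(BJ)/def2-SVP. For the carbon-carbon bond, C3-C4 stands at 84% of its change in bond order at the transition state. For the ring closure, N9-C8 stands at 43% of its change in bond order. For the bond to be given up, N9-C3 stands at 31% of its change in bond order. The guess that C3 would accept the new bond poorly until N9-C3 was well stretched does not hold: the forming of C3-C4 runs ahead of the breaking of N9-C3. Between the two new bonds, the bond order of C3-C4 at the transition state, 0.87, is larger than that of N9-C8, 0.42. The former enol double bond shows a C8-C4 bond order of 1.06 at the transition state. Over the whole set, on average the three forming and breaking bonds stand at 53% of their change in bond order, and the calculation attaches a synchronicity of 0.70 at the transition state. In addition, the path has a single stage. As to where the saddle point lies between the two ends, the blind forecast that the transition state would be late does not hold: the transition state is central.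

What remains is the energy. For what follows, energies are given in electronic energy at ωB97M-V/def2-TZVP//B3LYP-D3(BJ)/def2-SVP in the gas phase, unless something else is named, and a barrier is counted from the minimum at the reactant end of the path. The two minima are separated by a reaction energy in electronic energy between the minima at the two ends of the path at ωB97M-V/def2-TZVP//B3LYP-D3(BJ)/def2-SVP in the gas phase that comes to 12.0 kcal/mol. The climb to the four-membered saddle point comes out as an 83.5 kcal/mol barrier in electronic energy above the minimum at the reactant end of the path at ωB97M-V/def2-TZVP//B3LYP-D3(BJ)/def2-SVP in the gas phase. The blind forecast of 45.0 kcal/mol for the barrier in electronic energy above the minimum at the reactant end of the path at ωB97M-V/def2-TZVP//B3LYP-D3(BJ)/def2-SVP in the gas phase was 38.5 kcal/mol too low.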